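The reaction as drawn, `FC(F)(F)/[CH:9]=[CH:8]/[CH:1]=[CH2:2].NC(=O)[CH:6]=[CH2:5]>>NC(=O)[C@H:6]1[CH2:2][CH:1]=[CH:8][C@H:9](C(F)(F)F)[CH2:5]1`, places a trifluoromethyl group on C9, at one end of the diene, and a carbamoyl group on C6 of the dienophile. As drawn, from left to right, this step is a Diels-Alder reaction. The diene has its two double bonds, C2-C1 and C8-C9, joined through C1-C8, and its other end, C2, is a methylene carbon. In the dienophile, the double bond C6-C5 links the carbon bearing the carbamoyl group to a methylene end. The bond C2-C6 forms, and the bond C9-C5 forms. C1-C8 rises to a double bond, while C2-C1, C8-C9 and C6-C5 each drop to a single bond. At the transition state the reacting atoms form a ring of six atoms; the shape is exo with respect to the carbamoyl group, and the carbonyl group on C6 is s-cis. The product is a cyclohexene in which C6 bears the carbamoyl group and one hydrogen, C9 bears the trifluoromethyl group and one hydrogen, and C2 and C5 are ring methylene carbons. The two barriers are taken from the separated molecules; one level serves throughout, B3LYP-D3(BJ)/def2-SVP in the gas phase, for geometries and harmonic frequencies too; in this class two molecules meet at the saddle point. A barrier with zero-point energy is the electronic barrier plus the change in the energy that vibrations retain at absolute zero. The electronic barrier of this step, 9.9 kcal/mol, becomes 11.9 kcal/mol with zero-point energy: the correction amounts to +2.0 kcal/mol. Over 3,922 counted steps of the class: a median correction of +1.7 kcal/mol, +1.3 kcal/mol to +2.1 kcal/mol for four in five; this step's correction lies inside that range. On a further step of the class add 1.7 kcal/mol to the electronic barrier and keep a margin of 0.4 kcal/mol: that held in at least four of five counted steps. 9.9 kcal/mol plus 1.7 kcal/mol makes 11.6 kcal/mol; computed: 11.9 kcal/mol; the gap, 0.3 kcal/mol, lies inside the margin.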